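Look at the reaction as drawn, `Fc1cc(F)cc([C@@H:9]2[CH2:7][CH:8]=[N:1]2)c1>>Fc1cc(F)cc(/[CH:9]=[N:1]/[CH:8]=[CH2:7])c1`, and begin with what sits on the atoms that take part: N1, C7, C8 and C9. What does C9 carry? It carries one hydrogen and the aryl group, a phenyl ring with a fluorine atom at each of the two positions meta to C9. No fluorine stands on a reacting atom. And C7? It is a methylene group, with two hydrogens and no other substituent. C8 carries one hydrogen, and N1 carries none. The aryl group on C9 is therefore the one substituent other than hydrogen on any of these atoms. C9 is also a stereocentre as drawn: its four neighbours are the hydrogen, the aryl group, C7 and N1.

Now take the reactant as a whole, `Fc1cc(F)cc([C@@H]2CC=N2)c1`. It holds a four-membered ring of three carbons and one nitrogen, with one double bond in that ring.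

As drawn, from left to right, this step is a four-electron ring opening of a 1-azetine.

What changes between the two ends? Walk round the ring and you can name each bond in turn. C7-C9 breaks, and it is the one bond lost. C7-C8, a single bond in the reactant, rises to a double bond. C8-N1 drops to a single bond. N1-C9 rises to a double bond. Does a bond form between two atoms that were unbonded? No, it does not: every bond of the product among these atoms is already there in the reactant, apart from its order.

What do you have at the other end? You have `[CH2:7]=[CH:8]/[N:1]=[CH:9]/c1cc(F)cc(F)c1`, an open chain with no ring left among these atoms. Read it from the aryl group outward: C9, then N1, then C8, then C7, which is a methylene end. Each carbon keeps its hydrogens, and the aryl group stays on C9. In the product C9 has three neighbours, the hydrogen, the aryl group and N1, and it is no stereocentre. N1 now stands in the chain between C9 and C8, with a double bond on one side and a single bond on the other.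

Energies are electronic, at B3LYP-D3(BJ)/def2-SVP in the gas phase, counted from the minimum at the reactant end of the path; how far a bond has come means the share made of its change in Wiberg bond order between the path's two ends. The step has a barrier of 26.6 kcal/mol and a reaction energy of -12.6 kcal/mol. At the saddle point C7-C9 measures 2.10 Å (bond order 0.57). The breaking bond has come 44% of its way at the saddle point; the 284 steps of its class computed alike show a median of 46%, eight of ten between 44% and 50%: this step lies at the lower edge of that span, within a point of its end. Of these steps the half with a reaction energy of -6.2 kcal/mol or under has its saddle points at a median of 45%, the other half at 47%: in this class the bonds have come less far at the saddle points of the more downhill steps; this step is of the more downhill half. Three classes, computed alike and ordered by their median reaction energies, each with that median and, behind it, the median of how far the bonds have come at its saddle points: a 1,3-dipolar cycloaddition of a nitrone to an alkyne, 223 steps: -43.3 kcal/mol, 31%; a hetero-Diels-Alder reaction of a diene with a heterodienophile, 614 steps: -15.4 kcal/mol, 43%; this step's class, 284 steps: -6.2 kcal/mol, 46%. On a next step of this step's class allow for 4 points to either side of the class's median: eight of ten or more of its steps lie within that; less far the more downhill that next step is.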